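Look at the reactant `O=[CH:3][CH2:2][N:1]=[CH2:7]` with me and take stock of what sits where. N1 is an imine nitrogen, doubly bonded to the methylene carbon C7 and singly bonded to the methylene carbon C2. C2 in turn carries the formyl carbon C3, which bears the carbonyl oxygen and one hydrogen. Now look at the product `O=[CH:3][N+:1](=[CH2:7])[CH2-:2]`. The formyl group stands on nitrogen, N1 is drawn with a positive charge, and C2 is drawn with a negative one. Which bonds have to change? C3-N1 forms and C2-C3 breaks, and the reacting atoms N1, C2 and C3 make a ring of three atoms at the transition state.

What would you expect from the drawings alone? A forecaster who saw only the structures reasoned that the lone pair on N1 should reach for the carbonyl carbon as the opening move. It reasoned that the bond from C2 to the formyl carbon would let go only once the new attachment had come a good way. From that sequence the forecaster pictured a path in two stages over a single saddle, with bonding to nitrogen expected to come before cleavage at carbon. The forecaster argued that a product with separated charges should lie high in energy, so that the transition state should be late. The forecaster thought that the small ring, the loss of a carbon-carbon bond and the separation of charge would all cost energy, so that the barrier should be high.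

Now walk along the path from the reactant end. Two conventions come before anything else. For the energies, energies are given in electronic energy at B3LYP-D3(BJ)/def2-SVP in the gas phase, unless something else is named, and a barrier is counted from the minimum at the reactant end of the path. For the bonds, by bond order is meant the Wiberg bond order in the IAO basis. Where do the formyl carbon and its two partners stand a short way in? In the calculation, at 25% of the stretch of the path in which the bonds change the electronic energy at B3LYP-D3(BJ)/def2-SVP in the gas phase is 27.6 kcal/mol above the minimum at the reactant end of the path, with C3-N1 at 1.87 Å (bond order 0.24), C2-C3 at 1.60 Å (0.85).

Keep your eye on the same two distances and ask where the top of the hill is. According to the computed path, the transition state comes at 58% of the stretch of the path in which the bonds change. How high is it there? The climb comes out as a barrier in electronic energy above the minimum at the reactant end of the path at B3LYP-D3(BJ)/def2-SVP in the gas phase that comes to 46.5 kcal/mol. A single-point energy on the same geometries yields a barrier in electronic energy above the minimum at the reactant end of the path at ωB97M-V/def2-TZVP//B3LYP-D3(BJ)/def2-SVP in the gas phase that comes to 51.8 kcal/mol. On the height, the blind forecast of 52.0 kcal/mol for the barrier in electronic energy above the minimum at the reactant end of the path at B3LYP-D3(BJ)/def2-SVP in the gas phase lies 5.5 kcal/mol over the calculated value. As for the position of the saddle, the blind forecast that the transition state would be late holds: judged by how far the bond changes have come, the transition state is late.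

Do the two bonds change one after the other? The forecast that C3-N1 would change before C2-C3 along the path has the numbers leaning its way: the bond orders a short way in put C3-N1 ahead, though the lead is not wide enough on every measure for a firm call. And the shape of the path as a whole? The forecast that the path would run in two stages does not hold: the path runs in one stage.

Last, go on to the product end and look once again at the formyl carbon between N1 and C2: at 99% of the stretch of the path in which the bonds change the electronic energy at B3LYP-D3(BJ)/def2-SVP in the gas phase is 34.4 kcal/mol above the minimum at the reactant end of the path, with C3-N1 at 1.47 Å (bond order 0.90), C2-C3 at 2.23 Å (0.10).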